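Let us put the step on the board: `NS(c1nn2/c(c(C#N)c[n:1]c2s1)=N\[H])(=O)=O.[CH2:3](C=C)[Br:7]>>N#Cc1/c(n2c(sc(n2)S(=O)(N)=O)[n+:1]([CH2:3]C=C)c1)=N/[H].[Br-:7]`. N1 is a ring nitrogen that carries neither hydrogen nor substituent; its neighbours are a ring carbon bearing one hydrogen and the fusion carbon, which is also bonded to sulfur. The cyano group stands on the next ring carbon along. C3 is a methylene carbon with Br7 on one side and the vinyl group on the other. N1-C3 forms, C3-Br7 breaks, N1 carries a formal positive charge in the product, and bromide stands apart as an anion.

The step is a halide displacement at carbon by a pyridine-type nitrogen.

What, then, is the height of this saddle point? In which kind of energy do we quote it, and from which zero? On this board, gas-phase electronic energy is meant, measured from the isolated molecules, except where stated. Behind both energies and geometries stands OrbMol v2 (a neural network potential).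

This step carries a barrier of 34.1 kcal/mol above the separated molecules, in electronic energy. That is the bare electronic number, so let us go over to the next kind of energy available to us. The treatment of low modes after Grimme places each vibration's entropy between that of a harmonic oscillator and that of a free rotor, the softer vibration lying closer to the rotor, while zero-point energy and enthalpy stay harmonic. With this treatment the step carries a barrier of 47.8 kcal/mol above the separate molecules, in free energy (Grimme's treatment of low modes, 1 atm and 298 K). Free energy in place of electronic energy lifts the barrier from the isolated molecules by 13.7 kcal/mol. The path started from one starting conformer.

Now the zero. With two partners on the board, from where do we count? There are two candidates, and we have been using one of them. Back in electronic energy, the other zero gives a barrier of 37.1 kcal/mol above the complex of both partners, in electronic energy. From the partners' complex the electronic barrier is 3.0 kcal/mol higher than from the isolated molecules. In free energy, the step then carries a barrier of 39.3 kcal/mol above the complex of the two partners, in free energy. The potential approximates ωB97M-V in def2-TZVPD.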